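Look at what is drawn: `Cl[C:3]1=[CH:8][CH:9]=[CH:11][CH2:13][CH2:4]1.[CH:10]#[CH:7]>>Cl[c:3]1[cH:8][cH:9][cH:11][cH:13][cH:4]1.[CH2:10]=[CH2:7]`. Where are the reacting hydrogens? H13 sits on C13 and H4 sits on C4, and these two carbons are neighbouring methylene groups of a six-membered ring. Now look at what stands next to them. C4 is bonded to C3, the ring carbon that carries the chlorine. C13 is bonded to C11, an end of the ring's other double bond, C9-C11. The second molecule has nothing on it but its own two hydrogens, one on C10 and one on C7, with a triple bond between those carbons.

The step drawn here, read from left to right, is a transfer of two hydrogens from a cyclohexadiene to an alkyne, drawn as one step.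

You can count the changes from the drawing. Two bonds break, H13-C13 and C4-H4, and two form, H13-C10 and H4-C7. The right-hand side shows chlorobenzene, with the chlorine still on C3, and ethylene, whose carbons C10 and C7 are joined by a double bond.

The saddle point and the minima on both sides were optimised at B3LYP-D3(BJ)/def2-SVP. Two other levels come in as single points on those geometries: B3LYP-D3(BJ)/def2-TZVP and M06-2X/6-31G(d). So you have three questions. How high is the barrier? How far does that number differ from one level to another? And what energy separates the two sides?

Keep in mind the setting, unless another is named: electronic energy, B3LYP-D3(BJ)/def2-SVP, the gas phase, with a barrier measured from the separated molecules.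

What does the first of the other levels do to the barrier? The calculation finds that from B3LYP-D3(BJ)/def2-SVP to B3LYP-D3(BJ)/def2-TZVP//B3LYP-D3(BJ)/def2-SVP the barrier, counted from the separated molecules, rises by 3.8 kcal/mol; both barriers are in electronic energy in the gas phase. And the second of them? Here the computed result is that from B3LYP-D3(BJ)/def2-SVP to M06-2X/6-31G(d)//B3LYP-D3(BJ)/def2-SVP the barrier, counted from the separated molecules, rises by 8.7 kcal/mol; both barriers are in electronic energy in the gas phase.

Now you can have the barriers themselves, level by level. In the calculation, with the saddle point and the minima on both sides kept as optimised at B3LYP-D3(BJ)/def2-SVP, the barrier in electronic energy above the separated molecules in the gas phase comes to 22.3 kcal/mol at B3LYP-D3(BJ)/def2-SVP, 26.1 kcal/mol at B3LYP-D3(BJ)/def2-TZVP and 31.0 kcal/mol at M06-2X/6-31G(d).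

Now turn to the two ends of the reaction, taking the levels in the same order. The calculation has a -53.9 kcal/mol reaction energy in electronic energy between the separate, relaxed molecules of the two sides at B3LYP-D3(BJ)/def2-SVP in the gas phase. Next comes a -52.8 kcal/mol reaction energy in electronic energy between the separate, relaxed molecules of the two sides at B3LYP-D3(BJ)/def2-TZVP//B3LYP-D3(BJ)/def2-SVP in the gas phase. Then comes a -50.6 kcal/mol reaction energy in electronic energy between the separate, relaxed molecules of the two sides at M06-2X/6-31G(d)//B3LYP-D3(BJ)/def2-SVP in the gas phase. Outside that comparison, ωB97M-V/def2-TZVP, which benchmarks usually find more accurate, gives this step a barrier of 33.2 kcal/mol and a reaction energy of -49.1 kcal/mol on the same geometries.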